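Student: For `C1C[C:8](=[CH2:9])[C:1]1=[CH2:7].c1coc(C[CH:4]=[O:2])c1>>c1coc(C[C@H:4]2[CH2:7][C:1]3=[C:8](CC3)[CH2:9][O:2]2)c1`, how far does the barrier differ from one level of theory to the next?

Tutor: Start with the bonds. C7-C4 forms between the methylene end C7 of the diene and the carbonyl carbon C4 of the aldehyde. C9-O2 forms between the other methylene end C9 and the carbonyl oxygen O2. Those are the two new bonds, and the double bonds shift around them: C7-C1 drops to a single bond, C8-C9 drops to a single bond, C4-O2 drops to a single bond, and C1-C8 rises to a double bond.

Look at the partners as drawn. The diene `[CH2:7]=[C:1]1CC[C:8]1=[CH2:9]` is a four-membered ring with a methylene group on each of the neighbouring carbons C1 and C8. The aldehyde `[O:2]=[CH:4]Cc1ccco1` carries a furan ring on the carbon next to C4.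

The step drawn here, read from left to right, is a hetero-Diels-Alder reaction of a diene with a heterodienophile. At the saddle point the reacting atoms form a ring of six atoms, and the shape is exo.

The saddle point and the minima on both sides were optimised at B3LYP-D3(BJ)/def2-SVP. Every other level here is a single point on those geometries. So what does each level give for the barrier, and how far apart do the values lie? And what does each level give for the reaction energy?

Throughout, unless something else is named, barriers are counted from the separated molecules and given in electronic energy, in the gas phase, at B3LYP-D3(BJ)/def2-SVP.

The geometry's own level yields an 18.7 kcal/mol barrier above the separated molecules, in electronic energy at B3LYP-D3(BJ)/def2-SVP in the gas phase. The first single point changes the basis set alone and gives a 22.4 kcal/mol barrier above the separated molecules, in electronic energy at B3LYP-D3(BJ)/def2-TZVP//B3LYP-D3(BJ)/def2-SVP in the gas phase. A single point with a second functional brings a 20.6 kcal/mol barrier above the separated molecules, in electronic energy at M06-2X/6-31G(d)//B3LYP-D3(BJ)/def2-SVP in the gas phase. A third functional enters with two basis sets. Its one pairing yields a 23.6 kcal/mol barrier above the separated molecules, in electronic energy at ωB97X-D/6-311+G(d,p)//B3LYP-D3(BJ)/def2-SVP in the gas phase. Its other pairing comes out at a 25.2 kcal/mol barrier above the separated molecules, in electronic energy at ωB97X-D/def2-TZVP//B3LYP-D3(BJ)/def2-SVP in the gas phase.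

Now the product side of the step, taken in the same sequence. The geometry's own level has a reaction energy that comes to -23.3 kcal/mol between the separate, relaxed molecules of the two sides, in electronic energy at B3LYP-D3(BJ)/def2-SVP in the gas phase. The change of basis set brings a reaction energy that comes to -16.7 kcal/mol between the separate, relaxed molecules of the two sides, in electronic energy at B3LYP-D3(BJ)/def2-TZVP//B3LYP-D3(BJ)/def2-SVP in the gas phase. With the second functional the calculation has a reaction energy that comes to -30.7 kcal/mol between the separate, relaxed molecules of the two sides, in electronic energy at M06-2X/6-31G(d)//B3LYP-D3(BJ)/def2-SVP in the gas phase. The third functional has a reaction energy that comes to -24.0 kcal/mol between the separate, relaxed molecules of the two sides, in electronic energy at ωB97X-D/6-311+G(d,p)//B3LYP-D3(BJ)/def2-SVP in the gas phase. Its other pairing yields a reaction energy that comes to -23.2 kcal/mol between the separate, relaxed molecules of the two sides, in electronic energy at ωB97X-D/def2-TZVP//B3LYP-D3(BJ)/def2-SVP in the gas phase.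

Back to the barrier, then, with each level set against the geometry's own. For the change of basis set, going from B3LYP-D3(BJ)/def2-SVP to B3LYP-D3(BJ)/def2-TZVP//B3LYP-D3(BJ)/def2-SVP, in electronic energy in the gas phase, raises the barrier, counted from the separated molecules, by 3.7 kcal/mol. For the second functional, going from B3LYP-D3(BJ)/def2-SVP to M06-2X/6-31G(d)//B3LYP-D3(BJ)/def2-SVP, in electronic energy in the gas phase, raises the barrier, counted from the separated molecules, by 1.9 kcal/mol. For the third functional in its one pairing, going from B3LYP-D3(BJ)/def2-SVP to ωB97X-D/6-311+G(d,p)//B3LYP-D3(BJ)/def2-SVP, in electronic energy in the gas phase, raises the barrier, counted from the separated molecules, by 4.9 kcal/mol. In its other pairing, going from B3LYP-D3(BJ)/def2-SVP to ωB97X-D/def2-TZVP//B3LYP-D3(BJ)/def2-SVP, in electronic energy in the gas phase, raises the barrier, counted from the separated molecules, by 6.5 kcal/mol.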